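Exam question: for the step `CC(C)(C)[N:4]=[N+:1]=[N-:5].C[C:9](CO)=[CH2:7]>>CC(C)(C)[N:4]1[N:1]=[N:5][C@:9](C)(CO)[CH2:7]1`, follow the reaction from the reactant end to the product end, and state how high its barrier is and where its transition state lies.

Answer. No bond has to break outright; two have to be made, N4-C7 and N5-C9. C7-C9 drops to a single bond, and N4-N1 drops to a single bond. In the azide, N4 carries the tert-butyl group, N1 is the central nitrogen with the formal positive charge, and N5 is the terminal nitrogen with the formal negative charge. In the alkene, C7 is the methylene end, and C9 carries a methyl group and a hydroxymethyl group. N4 bonds to the methylene end and N5 to the substituted carbon. The drawn product holds a ring of five atoms, N4, N1, N5, C9 and C7, and it carries no formal charge. In that product C9 bears four different groups: the methyl group, the hydroxymethyl group, C7 and N5.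

As drawn, from left to right, this step is a 1,3-dipolar cycloaddition of an azide to an alkene.

Two settings apply from here on. The setting, unless another is named: electronic energy, B3LYP-D3(BJ)/def2-SVP, the gas phase, with a barrier measured from the complex of the two partners. Also, the bond orders are of Wiberg's kind, in the IAO basis.

The atoms to look at along the path are N4 with C7 and N5 with C9. Once 3% of the stretch of the path in which the bonds change lies behind, the electronic energy at B3LYP-D3(BJ)/def2-SVP in the gas phase has come to 11.1 kcal/mol above the complex of the two partners; N4-C7 measures 2.52 Å (bond order 0.06), N5-C9 measures 2.65 Å (0.05).

How high is the barrier? The calculation finds a barrier of 20.4 kcal/mol at B3LYP-D3(BJ)/def2-SVP in the gas phase, in electronic energy, above the complex of the two partners. Beside it stands a barrier of 24.9 kcal/mol at ωB97M-V/def2-TZVP//B3LYP-D3(BJ)/def2-SVP in the gas phase, in electronic energy, above the complex of the two partners.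

Where does the transition state lie? 43% of the stretch of the path in which the bonds change lies before the transition state. How far have the two forming bonds come at that point? Early or late is judged here by the bond orders: on average the two forming bonds have come 35% of their way at the transition state (early under 40%, late over 60%), which makes it early; the place on the way, in per cent of the stretch, is a second measure. The path has a single stage.

Now back to the same two pairs, N4 with C7 and N5 with C9. Once 76% of the stretch of the path in which the bonds change lies behind, the electronic energy at B3LYP-D3(BJ)/def2-SVP in the gas phase has come to 7.5 kcal/mol above the complex of the two partners; N4-C7 measures 1.83 Å (bond order 0.73), N5-C9 measures 1.81 Å (0.73).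

From the point at 76% of that stretch the energy has 29.3 kcal/mol yet to fall to the minimum at the product end of the path. The step comes out with a -21.8 kcal/mol reaction energy at B3LYP-D3(BJ)/def2-SVP in the gas phase, in electronic energy, between the minima at the two ends of the path.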